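How high is the barrier to breaking one ring bond in this small molecule? Here is the step as drawn, labels and all: `CC(=O)[N:9]1[CH:2]=[C:8](C)[CH2:4]1>>CC(=O)/[N:9]=[CH:2]/[C:8](C)=[CH2:4]`. The step drawn here, read from left to right, is a ring opening of N-acyl-2-azetines to N-acyl-1-azadienes.

Take the left side. You see a four-membered ring. Going round it, you meet N9, C2, C8 and C4. N9 carries the acetyl group, C8 carries a methyl group, C2 holds one hydrogen, and C4 is a methylene end. The ring's double bond lies between C2 and C8.

Now compare the right side. What is gone? N9-C4 breaks, and the ring is open. What else do you see in the drawing? N9-C2 rises to a double bond, C8-C4 rises to a double bond, and C2-C8 drops to a single bond. That leaves you with some open questions. How far does N9-C4 stretch on the way? Do the neighbouring bonds move with it? Which end of the breaking bond gathers charge?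

Start with the length. The calculation begins from N9-C4 at 1.48 Å at the reactant end of the path and reaches N9-C4 at 2.06 Å at the transition state.

Lengths are only part of the story, and for the rest you need a scale: the bond orders are of Wiberg's kind, in the IAO basis and the charges are IAO charges, at B3LYP-D3(BJ)/def2-SVP. The optimised saddle structure has a bond order of 0.55 for N9-C4 at the transition state. How far along is that? N9-C4 stands at 47% of its change in bond order. And the bonds around the rest of the ring? There you find a bond order of 1.36 for N9-C2, a bond order of 1.30 for C8-C4 and a bond order of 1.50 for C2-C8. Where does this point lie between the two ends? The transition state is central. Is there any halt along the way? The path runs in one stage.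

Next, the two ends of the breaking bond. Begin with N9 with a charge of -0.17 e at the reactant end of the path and C4 with a charge of -0.14 e. Set beside them N9 with a charge of -0.28 e at the transition state and C4 with a charge of -0.12 e.

Now for the price of all this. The setting, unless another is named: electronic energy, ωB97M-V/def2-TZVP//B3LYP-D3(BJ)/def2-SVP, the gas phase, with a barrier measured from the minimum at the reactant end of the path. For this ring opening, the calculation arrives at a 37.3 kcal/mol barrier above the minimum at the reactant end of the path, in electronic energy at ωB97M-V/def2-TZVP//B3LYP-D3(BJ)/def2-SVP in the gas phase. Does a polar continuum alter the picture? Going from the gas phase to the SMD (solvation model based on density) continuum model of acetonitrile at B3LYP-D3(BJ)/def2-SVP, in electronic energy, raises the barrier, counted from the reactant at its lowest located minimum, by 1.1 kcal/mol. And where does the step end? It closes with a -9.3 kcal/mol reaction energy between the minima at the two ends of the path, in electronic energy at ωB97M-V/def2-TZVP//B3LYP-D3(BJ)/def2-SVP in the gas phase.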